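Let us begin with what the forecaster had in front of it: the two structures, the bonds that change, the level, the medium and the question, and none of the calculated numbers. Here is the step on our board: `[CH2:4]=[N+:1]=[N-:7].COC(=O)c1ccc([C:9]#[C:8]C)cc1>>COC(=O)c1ccc([C:9]2=[C:8](C)[CH2:4][N:1]=[N:7]2)cc1`. The step drawn here, read from left to right, is a 1,3-dipolar cycloaddition of a diazo compound to an alkyne. Partner A is `[CH2:4]=[N+:1]=[N-:7]`, which bears N1, C4 and N7, and partner B is `C[C:8]#[C:9]c1ccc(C(=O)OC)cc1`, which bears C8 and C9.

Let us read the drawing slowly. C4 is the methylene end of the diazo group, N1 is its middle nitrogen and N7 is its terminal nitrogen. C8 carries the methyl group, and C9 carries the benzene ring with the ester group para to it. Two bonds form, C4-C8 and N7-C9, so a ring of five atoms closes: C4, N1, N7, C9 and C8. C4-N1 drops to a single bond, and the triple bond C8-C9 ends up as a double bond.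

Now we follow the forecaster, who started from polarity. The forecaster reasoned that C4 would be the nucleophilic end of the dipole. It reasoned that C8 would be the electrophilic end of the alkyne because charge pushed onto C9 would spread into the ring and on into the ester group. The forecaster concluded that C4 should reach C8 first, and that the N7-C9 bond should trail it at the transition state. The forecaster expected both forming bonds to be still long at that point, with the carbon-carbon bond the shorter of the two.

Next came the height of the climb. The forecaster reasoned that the alkyne would have to give up one pi bond and that the dipole would have to rearrange its pi system. It thought that this would cost a barrier above the complex of the two partners. The forecaster expected the methyl group on C8 to raise that barrier a little. It reasoned that conjugation with the ester-bearing ring would lower the acceptor orbital of the alkyne and help the attack of C4. The forecaster judged that the gain in sigma bonding would make the step strongly downhill. The forecaster concluded that the transition state should come early because the step would be highly exothermic and both forming bonds would still be long.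

Now we turn to the calculation, and we take the geometry first. The saddle point carries a single imaginary frequency of 449i cm-1. At the carbon end, the optimised structure has C4-C8 measuring 2.16 Å at the transition state. The forecast of 2.20 Å for C4-C8 came out 0.04 Å too long, which counts as a hit. At the nitrogen end we find N7-C9 measuring 2.50 Å. The forecast of 2.60 Å for N7-C9 came out 0.10 Å too long, which counts as a hit. For comparison, the finished ring has C4-C8 measuring 1.49 Å at the product end of the path and N7-C9 measuring 1.44 Å.

Then come the energies. Unless something else is named, an energy here is an electronic energy at M06-2X/def2-TZVP on geometries from B3LYP-D3(BJ)/def2-SVP in the gas phase and a barrier is counted from the complex of the two partners. The whole step comes to a reaction energy of -46.6 kcal/mol between the minima at the two ends of the path, in electronic energy at M06-2X/def2-TZVP//B3LYP-D3(BJ)/def2-SVP in the gas phase. What do the two partners pay to reach the saddle point? The 15.2 kcal/mol of electronic energy to distort partner A, the 10.9 kcal/mol of electronic energy to distort partner B and the electronic interaction energy of -11.3 kcal/mol between them add up to the barrier of 14.8 kcal/mol in electronic energy above the separated molecules at B3LYP-D3(BJ)/def2-SVP in the gas phase. The electronic distortion energy of partner B at B3LYP-D3(BJ)/def2-SVP in the gas phase, 10.9 kcal/mol, is smaller than that of partner A, 15.2 kcal/mol. The climb that we came for is a 23.2 kcal/mol barrier above the complex of the two partners, in electronic energy at M06-2X/def2-TZVP//B3LYP-D3(BJ)/def2-SVP in the gas phase. The blind forecast of 20.5 kcal/mol for the barrier in electronic energy above the complex of the two partners at M06-2X/def2-TZVP//B3LYP-D3(BJ)/def2-SVP in the gas phase came out 2.7 kcal/mol too low.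

What remains is the electronic side of the saddle point and its place on the path. The charges are IAO charges and the bond orders are of Wiberg's kind, in the IAO basis, at B3LYP-D3(BJ)/def2-SVP. Between the two molecules, partner A has given up 0.14 e of charge at the transition state, and partner B has taken up 0.14 e of charge at the transition state. In the frontier orbitals, the gap from the HOMO of partner A to the LUMO of partner B at B3LYP-D3(BJ)/def2-SVP, 4.4 eV, is smaller than the gap from the HOMO of partner B to the LUMO of partner A at B3LYP-D3(BJ)/def2-SVP, 5.1 eV. The forming bonds show a C4-C8 bond order of 0.35 at the transition state and an N7-C9 bond order of 0.19. Within the old dipole and alkyne the structure has a C4-N1 bond order of 1.30, a C8-C9 bond order of 2.43 and an N1-N7 bond order of 2.34. Along the path the bonds change in one stage. Along the path N7-C9 lags behind C4-C8. C4-C8 makes up 77% of the stretching of the two forming bonds in the imaginary mode, and N7-C9 makes up 23% of the stretching of the two forming bonds in the imaginary mode.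

How far along the path does all this put us? C4-C8 stands at 34% of its change in bond order at the transition state, and N7-C9 stands at 17% of its change in bond order. The two forming bonds have made 25% of their change in bond order on average, with a synchronicity of 0.68 at the transition state. The blind forecast that the transition state would be early holds: the transition state is early.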